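`CO[C:1](=[S:2])[O:6][c:3]1ccc(-c2cccc(C#N)c2)cc1`

The bonds to be made and broken here are C3-S2 and C3-O6, read off this reaction: `CO[C:1](=[S:2])[O:6][c:3]1ccc(-c2cccc(C#N)c2)cc1>>CO[C:1]([S:2][c:3]1ccc(-c2cccc(C#N)c2)cc1)=[O:6]`. The step drawn here, read from left to right, is a 1,3 shift of an aryl group from oxygen to sulfur in O-aryl thiono compounds.

The starting molecule is built round one carbon, C1, and neither molecule carries a formal charge. C1 holds three neighbours: the oxygen of a methoxy group, the sulfur S2 through a double bond, and the oxygen O6 through a single bond. O6 is a bridge atom, and its other bond goes to C3. S2 has no neighbour besides C1, and it stands at the end of the thiocarbonyl group. C3 is a carbon of a benzene ring; it bears no hydrogen, and its three neighbours are O6 and two ring carbons. The ring position opposite C3 carries a second benzene ring, and that ring has a cyano group meta to the link between the two rings. Along the drawn bonds, the way from S2 to C3 runs through C1 and O6, and S2 and C3 share no bond in the starting molecule.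

To reach the product, C3-O6 breaks, O6-C1 rises to a double bond, and C1-S2 drops to a single bond. What is new in the product is the C3-S2 bond: S2 is now the bridge between C1 and the ring carbon C3, and O6 is the end atom of a carbonyl group on C1.

B3LYP-D3(BJ)/def2-SVP for energies, geometries and harmonic frequencies alike, an ideal gas at 298.15 K and 1 atm; in this class one molecule passes through the saddle point, and barriers count from the reactant at its lowest located minimum. From electronic to Gibbs free energy a barrier adds three changes: zero-point energy, thermal enthalpy, and entropy times minus the temperature. This step shows 43.2 kcal/mol as electronic barrier and 42.4 kcal/mol in free energy, hence a correction of -0.8 kcal/mol. With 253 of the class's steps counted the median correction is -1.1 kcal/mol; four in five range from -1.8 kcal/mol to -0.4 kcal/mol; the step told here lies inside that range. The electronic barrier of a further step, lowered by 1.1 kcal/mol, estimates the barrier in free energy; the margin, 0.7 kcal/mol, was enough for at least four in five counted steps. Checked on this step itself: 42.1 kcal/mol from the rule, 42.4 kcal/mol from the calculation, a distance of 0.3 kcal/mol, inside the margin.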